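Notes to self on the hydrogen shift in `[CH2:1]=[CH:2]/[CH:8]=[CH:7]\[C@@H:9](C)[N+](=O)[O-]`. Start with what sits where. C9 is the saturated carbon: it carries H9, a methyl group and the nitro group, and it is joined to C7. From C7 the chain runs through C8 and C2 to C1, a terminal methylene end. In the drawn product `[CH3:1]/[CH:2]=[CH:8]\[CH:7]=[C:9](\C)[N+](=O)[O-]` the H9-C9 bond breaks and the H9-C1 bond forms. C9-C7 rises to a double bond, as does C8-C2. C7-C8 drops to a single bond, and so does C2-C1. C1 ends as a methyl group, and the nitro group now stands on a double-bond carbon.

What would one say with the structures alone? The forecaster reasoned that the unsubstituted parent shift is a demanding process. It reasoned that H9 would be partly protonic on the way and that C9 would pick up some negative charge. The nitro group should then stabilise the transition state, and the forecaster expected a little further help from the methyl group. The barrier was expected to lie several units under the parent case. For the reaction energy, the forecaster argued that the product should profit from a more substituted double bond and from conjugation extended to the nitro group.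

Convention before any energy: barriers are counted from the reactant at its lowest located minimum; unless something else is named they are given in electronic energy, in the gas phase, at ωB97M-V/def2-TZVP//B3LYP-D3(BJ)/def2-SVP. For this saddle point the calculation finds a 39.3 kcal/mol barrier in electronic energy above the reactant at its lowest located minimum at ωB97M-V/def2-TZVP//B3LYP-D3(BJ)/def2-SVP in the gas phase. On the barrier, the blind forecast of 30.0 kcal/mol for the barrier in electronic energy above the reactant at its lowest located minimum at ωB97M-V/def2-TZVP//B3LYP-D3(BJ)/def2-SVP in the gas phase was 9.3 kcal/mol too low. The two sides are separated by a reaction energy of -0.4 kcal/mol in electronic energy between the separate, relaxed molecules of the two sides at ωB97M-V/def2-TZVP//B3LYP-D3(BJ)/def2-SVP in the gas phase. The blind forecast of -8.0 kcal/mol for the reaction energy in electronic energy between the separate, relaxed molecules of the two sides at ωB97M-V/def2-TZVP//B3LYP-D3(BJ)/def2-SVP in the gas phase was 7.6 kcal/mol too low.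

Now the same saddle point in other kinds of energy. With vibrational zero points included, going from electronic energy to electronic energy with zero-point energy at B3LYP-D3(BJ)/def2-SVP in the gas phase lowers the barrier, counted from the reactant at its lowest located minimum, by 3.2 kcal/mol. Going from electronic energy to enthalpy at B3LYP-D3(BJ)/def2-SVP in the gas phase lowers the barrier, counted from the reactant at its lowest located minimum, by 4.0 kcal/mol. The harmonic treatment yields a 38.3 kcal/mol barrier in free energy (harmonic, 1 atm) above the reactant at its lowest located minimum at ωB97M-V/def2-TZVP//B3LYP-D3(BJ)/def2-SVP in the gas phase. Reminder on the Grimme treatment: each vibration's entropy is placed between that of a harmonic oscillator and that of a free rotor, closer to the rotor the softer the vibration, while zero-point energy and enthalpy stay harmonic. That version comes out as a 37.4 kcal/mol barrier in free energy (low modes after Grimme, 1 atm) above the reactant at its lowest located minimum at ωB97M-V/def2-TZVP//B3LYP-D3(BJ)/def2-SVP in the gas phase. At the other standard state I note a 37.4 kcal/mol barrier in free energy (low modes after Grimme, 1 M) above the reactant at its lowest located minimum at ωB97M-V/def2-TZVP//B3LYP-D3(BJ)/def2-SVP in the gas phase.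

Last, the starting point of the count. Following the path back from the saddle point ends in a minimum of its own, and from there one has a 37.9 kcal/mol barrier in electronic energy above the minimum at the reactant end of the path at ωB97M-V/def2-TZVP//B3LYP-D3(BJ)/def2-SVP in the gas phase.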